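`CS[C:5](=[S:3])[O:4][CH2:1][CH2:2]C(N)=O`

Carbon C5 of `CS[C:5](=[S:3])[O:4][CH2:1][CH2:2]C(N)=O` bears three groups: a methylsulfanyl group, the doubly bonded sulfur S3 and the singly bonded oxygen O4. O4 carries the methylene carbon C1, C1 is joined to the methylene carbon C2, and C2 bears a primary amide group and two hydrogens, one of which is H2. The reaction as drawn is `CS[C:5](=[S:3])[O:4][CH2:1][CH2:2]C(N)=O>>CS[C:5]([SH:3])=[O:4].NC(=O)[CH:2]=[CH2:1]`. The step drawn here, read from left to right, is a Chugaev elimination.

The reacting atoms lie along one chain that runs from S3 through C5, O4, C1 and C2 to H2, and the two ends of that chain are the atoms that become bonded. The H2-S3 bond forms, and the sulfur that carried no hydrogen in the reactant now bears H2. The H2-C2 bond breaks, and so does the C1-O4 bond, which cuts the one molecule into two. That makes one bond formed and two broken. Three further bonds change order: C2-C1 rises to a double bond, O4-C5 rises to a double bond, and C5-S3 drops to a single bond. The methylsulfanyl group stays on C5 and the amide group stays on C2. One product, `CS[C:5](=[O:4])[SH:3]`, has a carbon-oxygen double bond at C5 and a thiol sulfur beside it. The other, `C=CC(N)=O`, has a new carbon-carbon double bond that ends in a methylene carbon and bears the amide group at its other carbon. At the saddle point the reacting atoms form a ring of six atoms.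

Counted from the reactant at its lowest located minimum: electronic energies, gas phase, geometries from B3LYP-D3(BJ)/def2-SVP throughout. This step's barrier reads 44.8 kcal/mol at M06-2X/def2-TZVP and 42.8 kcal/mol at ωB97M-V/def2-TZVP, a move by -2.0 kcal/mol. The class's own record, 105 steps computed alike: a median move of -1.6 kcal/mol, eight of ten from -2.0 kcal/mol to -1.1 kcal/mol: this step lies at the lower edge of that span. A next step of this class computed alike: its barrier at M06-2X/def2-TZVP plus the class's median, give or take 0.5 kcal/mol, is what to expect at ωB97M-V/def2-TZVP: it held in eight of ten or more of these steps. For this step the sum is 43.2 kcal/mol and the barrier at ωB97M-V/def2-TZVP 42.8 kcal/mol: 0.4 kcal/mol apart, within the allowance; without the median added the miss is 2.0 kcal/mol; this step is one of the 105 steps counted.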